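`[H]/[N:1]=[N+:9](\[O-:7])[C:5](=C)C`

What stays the same in both reactions? The reactant carries an isopropenyl group through C5 on N9, the positively charged nitrogen that also holds the oxide O7 and is doubly bonded to N1. In the product C5 is bonded to N1, and N9 keeps N1 and O7 only. Two bonds are redrawn: N1-C5 forms and C5-N9 breaks. At the saddle point N1, C5 and N9 make a ring of three atoms. The hydrogen member reads `[H]/[N:1]=[N+:9](\[O-:7])[C:5](=C)C>>C=[C:5](C)[NH:1][N:9]=[O:7]`, the methyl member `C=[C:5](C)/[N+:9]([O-:7])=[N:1]/C>>C=[C:5](C)[N:1](C)[N:9]=[O:7]`.

What is changed? Only the group on N1: a hydrogen in `[H]/[N:1]=[N+:9](\[O-:7])[C:5](=C)C`, a methyl group in `C=[C:5](C)/[N+:9]([O-:7])=[N:1]/C`. N1 is an atom that receives a new bond, the one to C5. What has to be known? How high is each barrier? What charge does N1 carry at the saddle point? How evenly do the two bonds change there? Where does each step come out in energy?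

An energy needs its convention stated: what follows is electronic energy at B3LYP-D3/TZVP in the gas phase wherever nothing else is named, with each barrier counted from the reactant as the data set optimised it on its own. The energies are the RGD1 data set's own, at B3LYP-D3/TZVP; the set assigned each saddle point to its reaction with a trained classifier and reports no path followed from any of them at a DFT level; bond orders and charges are ours, at B3LYP-D3(BJ)/def2-SVP on the data set's geometries. On the barriers the calculation gives a plain result: from the hydrogen member to the methyl member the barrier in electronic energy at B3LYP-D3/TZVP in the gas phase (above the reactant as the data set optimised it on its own) goes down by 8.0 kcal/mol, from 59.8 kcal/mol to 51.8 kcal/mol.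

Now the two saddle points, set side by side. Any word on charge or on bond change needs a definition: the bond orders are of Wiberg's kind, in the IAO basis and the charges are IAO charges, at B3LYP-D3(BJ)/def2-SVP on the data set's geometries. The varied group stands on N1. The atom to ask about next is N1 itself, and the calculation finds that the charge on N1 at the transition state of the hydrogen member, -0.32 e, is more negative than that at the transition state of the methyl member, -0.16 e. What of the other two ring atoms, and of the share of change in N1-C5 and C5-N9? According to the calculation, the two members are about the same in the mean share of their change in bond order that the two forming and breaking bonds have made, the charge on N9 and the charge on C5, all at the transition state. Where does each saddle point stand between its two sides? By the calculation, the transition state is central in both members. How evenly do the bonds change in each picture? The calculation gives a difference here: the synchronicity at the transition state of the hydrogen member, 0.83, is smaller than that at the transition state of the methyl member, 0.95. One question remains, the energy of each product against its reactant, and the calculation finds that the reaction energy in electronic energy at B3LYP-D3/TZVP in the gas phase (between the molecules of the two sides, each as the data set optimised it on its own) for the hydrogen member, -9.7 kcal/mol, is lower than that for the methyl member, -7.8 kcal/mol.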